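`CS[C:9](=[S:2])[O:8][CH2:4][CH2:5]CC#N>>CS[C:9]([SH:2])=[O:8].N#CC[CH:5]=[CH2:4]`

`CS[C:9](=[S:2])[O:8][CH2:4][CH2:5]c1ccc(Br)cc1>>CS[C:9]([SH:2])=[O:8].Brc1ccc([CH:5]=[CH2:4])cc1`

As drawn, from left to right, either reaction is a Chugaev elimination.

The cyanomethyl member and the 4-bromophenyl member share one reacting core. Each starts from a methyl xanthate: C9 carries a methylthio group, is double-bonded to S2 and singly bonded to O8, and O8 is joined to the methylene carbon C4, which is bonded to C5. C5 bears the hydrogen H5. In both reactions H5-S2 forms, while H5-C5 breaks and C4-O8 breaks. C5-C4 rises to a double bond, O8-C9 rises to a double bond, and C9-S2 drops to a single bond. The reacting atoms S2, C9, O8, C4, C5 and H5 form a ring of six atoms at the transition state. The one changed group sits directly on C5, the atom that gives up H5. In the cyanomethyl member, C5 carries a methylene group that ends in a cyano group; in the 4-bromophenyl member, C5 is bonded directly to a benzene ring with bromine para to that link. Both members give the same sulfur product, in which C9 carries the methylthio group, a carbonyl oxygen O8 and a thiol sulfur S2 bearing the former H5. The second product is an alkene with its double bond between C4 and C5, and the changed group remains on C5.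

For either member a barrier is the height above the reactant at its lowest located minimum; all barriers here are electronic energies from one level, B3LYP-D3(BJ)/def2-SVP; both media use one set of geometries, optimised in the gas phase; gaps of 1.0 kcal/mol or less are left uncalled. For the cyanomethyl member the barrier in the gas phase is 41.0 kcal/mol, for the 4-bromophenyl member it is 37.7 kcal/mol; the gap is 3.3 kcal/mol, and the lower barrier is the 4-bromophenyl member's. In a conductor-like polarizable continuum model of toluene, the cyanomethyl member has a barrier of 40.4 kcal/mol and the 4-bromophenyl member one of 36.9 kcal/mol: the two lie 3.5 kcal/mol apart, and the 4-bromophenyl member has the lower barrier. The cyanomethyl member's barrier moves by -0.6 kcal/mol from the gas phase to the conductor-like model of toluene, the 4-bromophenyl member's by -0.8 kcal/mol; the gap between the two, counted as the 4-bromophenyl member's barrier less the cyanomethyl member's, changes from -3.3 kcal/mol to -3.5 kcal/mol, by 0.2 kcal/mol. Among 117 counted pairs that 137 reactions of the class form, a single barrier moves by a median of 0.8 kcal/mol, the gap of a pair by a median of 0.3 kcal/mol, signs left aside; eight of ten gaps stay within 0.7 kcal/mol; the order that is called in the gas phase, in 85 pairs, stands in the conductor-like model of toluene in 78, is turned round in none and is too close to call in 7; the count takes in this pair too. As for a further pair of this class, carry the gap over from the gas phase to the conductor-like model of toluene unchanged and allow 0.7 kcal/mol, which covers eight cases of ten; a barrier by itself moves by 0.8 kcal/mol in the median, at least twice as far as a gap (0.3 kcal/mol); these numbers are on the change of medium alone, not on how true the continuum model is. This pair's own move of the gap, 0.2 kcal/mol, lies within the 0.7 kcal/mol that covers eight cases of ten; the order of the two holds, with the 4-bromophenyl member the lower in the gas phase as in the conductor-like model of toluene.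

How often such an estimate holds was counted on some computed cases of the class; for further cases it may hold less often.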